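`C[c:6]1[n:2][n:5](-c2cccc(-c3ccoc3)c2)[c:7](=O)[o:1]1`

Start with what is drawn. A methyl group sits on C6, and an aryl group sits on N5. That aryl group is a phenyl ring with a furyl group in the meta position. C7 lies between N5 and O1 and carries a carbonyl oxygen. The ring itself has five members. Here is the step you are asked to think through: `C[c:6]1[n:2][n:5](-c2cccc(-c3ccoc3)c2)[c:7](=O)[o:1]1>>C[C:6]#[N+:2][N-:5]c1cccc(-c2ccoc2)c1.O=[C:7]=[O:1]`. The step drawn here, read from left to right, is a loss of carbon dioxide from a 1,3,4-oxadiazol-2(3H)-one to a nitrile imine. Which bonds have to go? C6-O1 breaks and N5-C7 breaks, C6-N2 rises to a triple bond in the nitrile imine, and C7-O1 rises to a double bond in the departing carbon dioxide.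

What would you forecast with no computer at hand? The forecaster reasoned that the step would have to pay for two single bonds and win back only two pi bonds. It judged carbon dioxide to be a stable fragment that would ease the cost, but it thought the nitrile imine would be a high-energy species. The aryl group on N5 was thought to spread the negative charge. The methyl group on C6 should ease the cationic end of the dipole. The forecaster concluded that the step would be uphill in electronic energy. It reasoned that breaking two bonds at a single saddle point would demand thermal energy.

Now for the numbers. What follows is electronic energy at ωB97M-V/def2-TZVP on geometries from B3LYP-D3(BJ)/def2-SVP in the gas phase wherever nothing else is named, with each barrier counted from the reactant at its lowest located minimum. How high is the saddle point? The calculation gives a barrier of 59.6 kcal/mol in electronic energy above the reactant at its lowest located minimum at ωB97M-V/def2-TZVP//B3LYP-D3(BJ)/def2-SVP in the gas phase. Concerning the height, the blind forecast of 38.0 kcal/mol for the barrier in electronic energy above the reactant at its lowest located minimum at ωB97M-V/def2-TZVP//B3LYP-D3(BJ)/def2-SVP in the gas phase was 21.6 kcal/mol too low.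

That is one barrier of several, so walk through the kinds of energy. Add the zero-point term and you reach a barrier of 55.9 kcal/mol in electronic energy with zero-point energy above the reactant at its lowest located minimum at ωB97M-V/def2-TZVP//B3LYP-D3(BJ)/def2-SVP in the gas phase. Go on to enthalpy and you find a barrier of 56.9 kcal/mol in enthalpy above the reactant at its lowest located minimum at ωB97M-V/def2-TZVP//B3LYP-D3(BJ)/def2-SVP in the gas phase. What is the free energy of activation? It is the quantity that governs the rate of the step at a given temperature. With every mode treated as harmonic, you have a barrier of 54.0 kcal/mol in free energy (harmonic, 1 atm) above the reactant at its lowest located minimum at ωB97M-V/def2-TZVP//B3LYP-D3(BJ)/def2-SVP in the gas phase. Change the standard state and you read a barrier of 54.0 kcal/mol in free energy (harmonic, 1 M) above the reactant at its lowest located minimum at ωB97M-V/def2-TZVP//B3LYP-D3(BJ)/def2-SVP in the gas phase. Next comes the treatment of the low modes, with a barrier of 54.7 kcal/mol in free energy (low modes after Grimme, 1 atm) above the reactant at its lowest located minimum at ωB97M-V/def2-TZVP//B3LYP-D3(BJ)/def2-SVP in the gas phase. Its partner for the other standard state is a barrier of 54.7 kcal/mol in free energy (low modes after Grimme, 1 M) above the reactant at its lowest located minimum at ωB97M-V/def2-TZVP//B3LYP-D3(BJ)/def2-SVP in the gas phase.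

From where is all this counted? Each of these barriers starts at the reactant in its lowest minimum. The minimum at the reactant end of the path is a starting point of its own, and from there you get a barrier of 59.5 kcal/mol in electronic energy above the minimum at the reactant end of the path at ωB97M-V/def2-TZVP//B3LYP-D3(BJ)/def2-SVP in the gas phase.

Where does the step lead? The path has a reaction energy of 44.5 kcal/mol in electronic energy between the minima at the two ends of the path at ωB97M-V/def2-TZVP//B3LYP-D3(BJ)/def2-SVP in the gas phase. The geometry method gives a reaction energy of 38.3 kcal/mol in electronic energy between the minima at the two ends of the path at B3LYP-D3(BJ)/def2-SVP in the gas phase. The products show a reaction energy of 49.4 kcal/mol in electronic energy between the separate, relaxed molecules of the two sides at ωB97M-V/def2-TZVP//B3LYP-D3(BJ)/def2-SVP in the gas phase. The blind forecast of 18.0 kcal/mol for the reaction energy in electronic energy between the separate, relaxed molecules of the two sides at ωB97M-V/def2-TZVP//B3LYP-D3(BJ)/def2-SVP in the gas phase was 31.4 kcal/mol too low.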